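`C/[CH:3]=[N+:6](/C)[O-:9].CS(=O)(=O)[C:5]#[N:1]`

Methyl groups sit on C3 and on N6 of the nitrone `C/[CH:3]=[N+:6](/C)[O-:9]`, and a methylsulfonyl group sits on C5 of the nitrile `CS(=O)(=O)[C:5]#[N:1]`; the product is `CS(=O)(=O)[C:5]1=[N:1][C@@H:3](C)[N:6](C)[O:9]1`. As drawn, from left to right, this step is a 1,3-dipolar cycloaddition of a nitrone to a nitrile. In the nitrone, C3 also carries a hydrogen and is joined to N6 by a double bond, while N6 is joined to O9 by a single bond; N6 bears a formal positive charge and O9 a formal negative charge. In the nitrile, C5 is joined to N1 by a triple bond, and N1 has no other neighbour. Two bonds form: C3-N1 links the nitrone carbon to the nitrile nitrogen, and O9-C5 links the nitrone oxygen to the nitrile carbon. No bond is gone from the drawing; C3-N6 drops to a single bond, and N1-C5 drops to a double bond. The product's five-membered ring runs O9, C5, N1, C3, N6 and back to O9, and it carries no formal charges. In the ring, C3 is a stereocentre, drawn as one configuration, and O9 and the methylsulfonyl group both stand on C5. One set of geometries, optimised at B3LYP-D3(BJ)/def2-SVP, serves both levels; electronic energies in the gas phase are used throughout; each reaction energy is taken between the separate, relaxed molecules of the two sides. This step's reaction energy is -32.2 kcal/mol at M06-2X/def2-TZVP and -33.7 kcal/mol at ωB97M-V/def2-TZVP; the shift is -1.5 kcal/mol. Over 67 counted steps of this class, the same change of level shifts the reaction energy by -1.9 kcal/mol in the median, by -2.5 kcal/mol to -1.3 kcal/mol in eight of ten; among those counted, this step lies inside that span. For a further step in this class, the estimate of the reaction energy at ωB97M-V/def2-TZVP is the value at M06-2X/def2-TZVP less 1.9 kcal/mol, with a margin of 0.6 kcal/mol, that span's farthest reach from its median; what the margin covers is the shift's spread among the counted steps, not the error of either level. For this step the rule yields -32.2 kcal/mol less 1.9 kcal/mol, that is -34.1 kcal/mol, against -33.7 kcal/mol at ωB97M-V/def2-TZVP; the difference, 0.4 kcal/mol, is inside the margin.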